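Student: How high is the barrier when the amidine carbon moves from nitrogen to carbon in this enamine, and what does the transition state look like?

Let us begin with what a forecaster had in hand and what was missing. It saw the two drawn structures, the reactant `[H]/N=[C:3](\N)[NH:6][CH:8]=[C:4](C)C` and the product `[H]/N=[C:3](\N)[C:4](C)(C)/[CH:8]=[N:6]/[H]`. It was told which bonds change, and it knew the method and the medium. It saw no energy, no length and no bond order from the calculation.

The structures themselves say this much. C3 bears an imino nitrogen and an amino group, and in the reactant it is bonded to N6. N6 is bonded to C8, and C8 is doubly bonded to C4, which carries two methyl groups. In the product C3 is attached to C4. The bond C3-C4 forms and N6-C3 breaks. The drawn double bond moves as well: C4-C8 drops to a single bond and N6-C8 rises to a double bond. The reacting atoms C3, N6, C8 and C4 make up a ring of four atoms at the transition state.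

From there the forecaster reasoned toward a barrier. It reasoned that a shift through so small a ring would have poor orbital overlap and should cost more than a rearrangement through a wider cyclic array. The forecaster argued that the two nitrogen substituents on C3 would stabilise the migrating carbon as its old bond gives way. It thought that N6 would push electron density onto C4, so that C4 could begin to bond to C3 while the old bond was still partly there. The forecaster assumed that the methyl groups would add further electron density at C4. With these softening features it expected a barrier that one could still call reachable for a four-centre shift. For the geometry the forecaster pictured both changing bonds stretched well beyond ordinary single-bond lengths. The forecaster judged that trading an enamine and a carbon-nitrogen bond for an imine and a carbon-carbon bond should change the energy only mildly, so that the transition state should lean toward neither end.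

Now to the calculation, starting with the geometry of the ring. The new bond appears in the optimised saddle point as C3-C4 at 1.93 Å at the transition state. The forecast of 2.15 Å for C3-C4 is 0.22 Å longer than the calculated value. The old bond starts as N6-C3 at 1.39 Å at the reactant end of the path, and at the saddle point the structure has N6-C3 at 1.57 Å at the transition state. On this second distance, the forecast of 1.95 Å for N6-C3 is 0.38 Å longer than the calculated value.

Next comes the question of how far each bond has come, and a convention is needed here: by bond order is meant the Wiberg bond order in the IAO basis, by charge the IAO charge, at B3LYP-D3(BJ)/def2-SVP. For the new bond, C3-C4 stands at 57% of its change in bond order at the transition state, while for the old one N6-C3 stands at 32% of its change in bond order. Averaging over both, the two forming and breaking bonds have made 45% of their change in bond order on average. As for where the saddle point sits on the path, the blind forecast that the transition state would be central holds: this is a central transition state.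

That leaves the height of the climb. One note on conventions: barriers are counted from the minimum at the reactant end of the path; unless something else is named they are given in electronic energy, in the gas phase, at ωB97M-V/def2-TZVP//B3LYP-D3(BJ)/def2-SVP. For this single step the calculation finds a barrier of 70.7 kcal/mol in electronic energy above the minimum at the reactant end of the path at ωB97M-V/def2-TZVP//B3LYP-D3(BJ)/def2-SVP in the gas phase. Set against that value, the blind forecast of 42.0 kcal/mol for the barrier in electronic energy above the minimum at the reactant end of the path at ωB97M-V/def2-TZVP//B3LYP-D3(BJ)/def2-SVP in the gas phase lies 28.7 kcal/mol under the calculated value.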